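In `C[C:8](=[CH2:5])[C:2](C)(O)[CH:7]=O>>C/[C:8]([CH2:5][CH:7]=O)=[C:2](/C)O`, C5-C7 forms and C2-C7 breaks. A carbon-carbon bond forms, a carbon-carbon bond breaks, a carbon-carbon single bond becomes a double bond and a carbon-carbon double bond becomes a single bond: this step and the other members of its class, steps that start from one molecule, taken from two public data sets and computed anew, share this pattern of bonds. Of a structure only the changing bonds, and which of them have an atom in common, decide on membership; 10 non-hydrogen atoms is the largest member's size.

The reactant is a single open-chain molecule of six carbons and two oxygens, a hydroxy aldehyde that also carries an alkene. At its centre stand two bonded carbons, C2 and C8. C2 bears four groups: a methyl group, a hydroxyl group, the aldehyde carbon C7 and the alkene carbon C8. C7 carries one hydrogen and a double bond to oxygen. C8 carries a methyl group and a double bond to the methylene end C5, which has two hydrogens. Along the chain through C2 and C8, the atoms C5 and C7 stand three bonds apart. The hydroxyl group and the aldehyde oxygen are the only oxygen substituents, and neither C5 nor C8 bears one. At the saddle point the reacting atoms C2, C7, C5 and C8 form a ring of four atoms. C2-C8 rises to a double bond, and C5-C8 drops to a single bond. The product is an isomer of the reactant and an enol: C2 now bears the hydroxyl and methyl groups on an alkene carbon, and C5 has become a methylene carbon that links C8 to the aldehyde carbon C7.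

In this class one molecule passes through the saddle point; level, geometries and harmonic frequencies: B3LYP-D3(BJ)/def2-SVP; an ideal gas, 298.15 K, 1 atm; barriers count from the minimum at the reactant end of the path. A free energy of activation holds more than the electronic barrier: the changes in zero-point energy and thermal enthalpy, and the entropy change times minus the temperature. In free energy the barrier of this step reads 53.6 kcal/mol, in electronic energy 54.2 kcal/mol: they differ by the correction, -0.6 kcal/mol. -2.1 kcal/mol is the median correction over 812 of the class's steps, and -3.8 kcal/mol to -0.1 kcal/mol holds four in five of them; the step told here lies inside that range. With 2.1 kcal/mol taken off, the electronic barrier met the barrier in free energy within 2.0 kcal/mol in at least four of five counted steps; the same serves for a further step of the class. What the median correction gives here, 52.1 kcal/mol, misses the computed 53.6 kcal/mol by 1.5 kcal/mol: inside the margin.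

How often such an estimate holds was counted on some computed cases of the class; for further cases it may hold less often.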